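Student: For this cycloaddition I keep finding different values under the one name "the barrier". What does each of them count?

Tutor: Begin with the bonds. In `[CH2:3]=[O+:8][O-:9].CO[C:1]1=[CH:7]CCCC1=O>>CO[C@@:1]12C(=O)CCC[C@@H:7]1[O:9][O:8][CH2:3]2` the C3-C1 bond forms and the O9-C7 bond forms. C3 is the methylene carbon of `[CH2:3]=[O+:8][O-:9]`, and O9 is the terminal oxygen that carries the formal negative charge; O8 lies between them with the formal positive charge. C1 and C7 are the two alkene carbons of `CO[C:1]1=[CH:7]CCCC1=O`: C1 bears the methoxy group and is joined to the carbonyl carbon, while C7 bears a hydrogen. The C3-O8 bond drops to a single bond, and the C1-C7 bond drops to a single bond as well. C3, O8 and O9 join C1 and C7, so a ring of five atoms closes in `CO[C@]12COO[C@H]1CCCC2=O`, sharing one edge with the six-membered carbon ring already present. The optimised saddle point has the endo shape.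

The structures leave several things open. How high is the saddle point? From where is that height counted? Does the value stay put when the same geometries are evaluated at another level, or placed in a solvent model? Any energy needs a convention, and it is this: unless something else is named, an energy here is an electronic energy at ωB97M-V/def2-TZVP on geometries from B3LYP-D3(BJ)/def2-SVP in the gas phase, and a barrier is counted from the separated molecules.

With that fixed, the calculation gives a barrier of -3.6 kcal/mol in electronic energy above the separated molecules at ωB97M-V/def2-TZVP//B3LYP-D3(BJ)/def2-SVP in the gas phase. The sign tells you where the saddle point stands against two molecules that have yet to meet.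

Now the starting point of the count. What does the value become when the two molecules have already met? The same saddle point then shows a barrier of 5.7 kcal/mol in electronic energy above the complex of the two partners at ωB97M-V/def2-TZVP//B3LYP-D3(BJ)/def2-SVP in the gas phase. How far apart do the two zeros lie at the geometry's own level? There, counted from the complex of the two partners the barrier in electronic energy at B3LYP-D3(BJ)/def2-SVP in the gas phase is 11.9 kcal/mol higher than counted from the separated molecules. Keep basis-set superposition in mind: with a double-zeta basis, partners that sit close use each other's basis functions, so the complex and the saddle point both come out a few kcal/mol too low relative to the separated molecules.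

Next the level of theory, with the starting point kept at the separated molecules. Side by side, the barrier in electronic energy above the separated molecules in the gas phase, always with the saddle point and the minima on both sides as optimised at B3LYP-D3(BJ)/def2-SVP, comes to -7.9 kcal/mol at B3LYP-D3(BJ)/def2-SVP, -4.9 kcal/mol at M06-2X/6-311+G(d,p), -4.7 kcal/mol at PBE0-D3(BJ)/def2-TZVP and -3.6 kcal/mol at ωB97M-V/def2-TZVP. Expressed as shifts, set against B3LYP-D3(BJ)/def2-SVP, M06-2X/6-311+G(d,p)//B3LYP-D3(BJ)/def2-SVP raises the barrier, counted from the separated molecules, by 2.9 kcal/mol, both in electronic energy in the gas phase. Likewise, set against B3LYP-D3(BJ)/def2-SVP, PBE0-D3(BJ)/def2-TZVP//B3LYP-D3(BJ)/def2-SVP raises the barrier, counted from the separated molecules, by 3.2 kcal/mol, both in electronic energy in the gas phase.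

The medium comes at the end, two solvents with two continuum models each. For toluene, going from the gas phase to a conductor-like polarizable continuum model of toluene at B3LYP-D3(BJ)/def2-SVP, in electronic energy, raises the barrier, counted from the separated molecules, by 2.1 kcal/mol. With the other model, going from the gas phase to the SMD (solvation model based on density) continuum model of toluene at B3LYP-D3(BJ)/def2-SVP, in electronic energy, raises the barrier, counted from the separated molecules, by 2.0 kcal/mol. For acetonitrile, going from the gas phase to a conductor-like polarizable continuum model of acetonitrile at B3LYP-D3(BJ)/def2-SVP, in electronic energy, raises the barrier, counted from the separated molecules, by 4.3 kcal/mol. Finally, going from the gas phase to the SMD (solvation model based on density) continuum model of acetonitrile at B3LYP-D3(BJ)/def2-SVP, in electronic energy, raises the barrier, counted from the separated molecules, by 3.9 kcal/mol.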